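The question is how the step `[H]/N=[C:7](\[C:5](N)=[CH:9]/C)[N:1](C)C>>[H]/N=[C:7]1\[C-:5](N)[C@@H:9](C)[N+:1]1(C)C` runs, how high its barrier stands, and where along the path its transition state lies.

In the reactant, C7 carries three groups: the imine nitrogen with its hydrogen, the dimethylamino nitrogen N1, and C5. So C7 is an amidine carbon. C5 carries an amino group and is double-bonded to C9. C9 carries one hydrogen and a methyl group. The atoms N1, C7, C5 and C9 make up an open chain, and N1 and C9 are its two ends, joined by nothing in the reactant. In the product as drawn, N1-C9 forms and C5-C9 drops to a single bond. This gives a four-membered ring of N1, C7, C5 and C9. The drawn product carries a positive formal charge on N1 and a negative one on C5, while the drawn reactant has no formal charges. The imine nitrogen stays outside the ring.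

From these groups one would expect a costly step. The forecaster reasoned that N1 would be a weak nucleophile because its lone pair was already donated into the amidine system through C7. The forecaster judged that C9 would be a poor electrophile in the mistaken belief that the alkene carried only a methyl group and no electron-withdrawing group; in fact the alkene also carries, on C5, the amino group and the amidine, whose C=N is electron-withdrawing. The forecaster expected the amino group on C5 to destabilize the new carbanion. The forecaster thought that only a small gain from delocalization into the imine would relieve that carbanion. The forecaster argued that the four-membered ring and the unsolvated charges would add to the cost. The forecaster concluded that the product should lie far above the reactant and that the transition state should closely resemble it. The forecaster pictured N1 and C9 close to bonding distance there, with C9 pyramidalized and C5 carrying negative charge. The forecaster assumed that the pi electrons would shift onto C5 in concert with the ring closure, so it expected a single continuous ascent to one transition state with no intermediate. The forecaster inferred the height of the barrier from these same points.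

Now to the calculation: what follows is electronic energy at B3LYP-D3(BJ)/def2-SVP in the gas phase wherever nothing else is named, with each barrier counted from the minimum at the reactant end of the path. By bond order is meant the Wiberg bond order in the IAO basis.

What there is to watch in the molecule is the gap between N1 and C9. At 25% of the stretch of the path in which the bonds change the electronic energy at B3LYP-D3(BJ)/def2-SVP in the gas phase is 49.5 kcal/mol above the minimum at the reactant end of the path, with N1-C9 at 2.23 Å (bond order 0.14).

Where does the transition state lie? The transition state comes at 64% of the stretch of the path in which the bonds change. Turning to the same pair of atoms at the saddle point, at 64% of the stretch of the path in which the bonds change the electronic energy at B3LYP-D3(BJ)/def2-SVP in the gas phase is 63.7 kcal/mol above the minimum at the reactant end of the path, with N1-C9 at 1.92 Å (bond order 0.54).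

The point at 64% of that stretch is not the path's end: its energy stands 15.9 kcal/mol above the minimum at the product end of the path. The calculation gives the step a reaction energy in electronic energy between the minima at the two ends of the path at B3LYP-D3(BJ)/def2-SVP in the gas phase that comes to 47.8 kcal/mol.

How high is the barrier? The step has a barrier in electronic energy above the minimum at the reactant end of the path at B3LYP-D3(BJ)/def2-SVP in the gas phase that comes to 63.7 kcal/mol. Beside it stands a barrier in electronic energy above the minimum at the reactant end of the path at ωB97M-V/def2-TZVP//B3LYP-D3(BJ)/def2-SVP in the gas phase that comes to 63.2 kcal/mol.

On the height, the blind forecast of 48.0 kcal/mol for the barrier in electronic energy above the minimum at the reactant end of the path at B3LYP-D3(BJ)/def2-SVP in the gas phase came out 15.7 kcal/mol too low. For the place of the saddle point on the path, the blind forecast that the transition state would be late holds: judged by how far the bond changes have come, the transition state is late. The forecast that the path would run in one stage holds: along the path the bonds change in one stage.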